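`c1ccc(/[CH:4]=[CH:1]/[CH2:6][N:7]=[N+:9]=[N-:5])cc1`

One group changes: the phenyl group on C4 of `[N-]=[N+]=NC/C=C/c1ccccc1` becomes a tert-butyl group in `CC(C)(C)/C=C/CN=[N+]=[N-]`, and the rest of the molecule stays as drawn. The reaction of the phenyl member is `c1ccc(/[CH:4]=[CH:1]/[CH2:6][N:7]=[N+:9]=[N-:5])cc1>>c1ccc([C@H:4]([N:5]=[N+:9]=[N-:7])[CH:1]=[CH2:6])cc1`, and the tert-butyl member makes the same move along the same labelled atoms.

Read the azide as three nitrogens in a row, N7, N9, N5. In the reactant, N7 sits on C6, and C4 and C1 carry the double bond. In the product, N5 sits on C4, N7 is the free end of the azide, and the double bond runs from C1 to the terminal carbon C6. N5-C4 forms and N7-C6 breaks in the same step, while C1-C4 drops to a single bond and C6-C1 rises to a double bond. The varied group stands on C4, an atom that gains a bond. In the product, C4 carries four different groups: a hydrogen, the azide, the new vinyl end and the varied group.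

That leaves three questions for anyone planning with these two azides. What does the swap do to the barrier? What happens at the transition state to N5-C4, the bond at the carbon carrying the group, and to N7-C6 at the other end of the chain? And where does the step end?

Barriers are counted from the reactant at its lowest located minimum; unless something else is named they are given in electronic energy, in the gas phase, at ωB97M-V/def2-TZVP//B3LYP-D3(BJ)/def2-SVP. In the calculation, going from the tert-butyl member to the phenyl member raises the barrier in electronic energy above the reactant at its lowest located minimum at ωB97M-V/def2-TZVP//B3LYP-D3(BJ)/def2-SVP in the gas phase by 1.6 kcal/mol, from 26.3 kcal/mol to 27.9 kcal/mol.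

Now the transition state of each member. By bond order is meant the Wiberg bond order in the IAO basis, at B3LYP-D3(BJ)/def2-SVP. The group stands on C4, and the bond to ask about to begin with is N5-C4. The two members are about the same in the mean share of their change in bond order that the two forming and breaking bonds have made and the share of its change in bond order that N5-C4 has made, all at the transition state.

Then comes the bond at the other end of the chain, the one that has to let go. The share of its change in bond order that N7-C6 has made at the transition state of the phenyl member, 72%, is larger than that at the transition state of the tert-butyl member, 64%.

Which of the two bonds has come further within each member? At the transition state of the phenyl member, N7-C6 is further along than N5-C4, and at the transition state of the tert-butyl member, N5-C4 is less advanced than N7-C6.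

How evenly do the two bonds change? The synchronicity at the transition state of the tert-butyl member, 0.72, is larger than that at the transition state of the phenyl member, 0.66.

And where does the saddle point stand on the way from reactant to product? The transition state is central in both members.

The products are `C=C[C@@H](N=[N+]=[N-])c1ccccc1` for the phenyl member and `C=C[C@@H](N=[N+]=[N-])C(C)(C)C` for the tert-butyl member. Comparing each with its own reactant, the reaction energy in electronic energy between the separate, relaxed molecules of the two sides at ωB97M-V/def2-TZVP//B3LYP-D3(BJ)/def2-SVP in the gas phase for the phenyl member, 2.4 kcal/mol, is higher than that for the tert-butyl member, -0.3 kcal/mol.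

A final look at the two barriers, this time with the method used for the optimised structures: the barrier in electronic energy above the reactant at its lowest located minimum at B3LYP-D3(BJ)/def2-SVP in the gas phase for the tert-butyl member, 23.5 kcal/mol, is lower than that for the phenyl member, 25.2 kcal/mol.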